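The 4-chlorophenyl member: `CO[C@@H:5]1[C:1](=O)[CH:9]=[C:4]1c1ccc(Cl)cc1>>CO/[CH:5]=[C:4](/c1ccc(Cl)cc1)[CH:9]=[C:1]=O`. The tert-butoxy member: `CO[C@H:5]1[C:1](=O)[CH:9]=[C:4]1OC(C)(C)C>>CO/[CH:5]=[C:4](/OC(C)(C)C)[CH:9]=[C:1]=O`. The two reactions shown share their class: either one, taken from left to right as drawn, is an electrocyclic ring opening of a cyclobutenone to a vinylketene.

One group differs between the two reactions: the substituent on C4, which is a 4-chlorophenyl ring bonded through a ring carbon in the 4-chlorophenyl member and a tert-butoxy group bonded through its oxygen in the tert-butoxy member. The left-hand side of each reaction is a cyclobutenone, a four-membered ring. Going round it, C1 is the carbonyl carbon, C9 carries one hydrogen and is double-bonded to C4, and C5 carries a methoxy group and one hydrogen and closes the ring back to C1. The right-hand side is an open-chain vinylketene, with the chain running C5, C4, C9, C1 and ending in the oxygen on C1. C1-C5 is lost on the right-hand side, and the ring with it. C4-C5 rises to a double bond, C1-C9 rises to a double bond, and C9-C4 drops to a single bond. The varied group sits directly on C4 on both sides. On the left, C4 is a ring atom bonded to C9 and to C5, one end of C1-C5. On the right, C4 is the chain atom double-bonded to C5 and single-bonded to C9.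

For both members the reaction energy is taken between the reactant and the product, each at its lowest located minimum, right-hand side less left-hand side; a difference of 1.0 kcal/mol or less is too close to call; above that, the lower reaction energy is the more negative or less positive one; the reaction energies compared are electronic ones, for the gas phase; structures are not part of the comparison: reactants and products are those optimised at B3LYP-D3(BJ)/def2-SVP for both levels. At B3LYP-D3(BJ)/def2-SVP the reaction energy of the 4-chlorophenyl member is -3.4 kcal/mol and that of the tert-butoxy member 4.1 kcal/mol; the difference comes to 7.5 kcal/mol, and the lower value belongs to the 4-chlorophenyl member. At ωB97M-V/def2-TZVP, -1.1 kcal/mol is computed as the reaction energy of the 4-chlorophenyl member, 6.2 kcal/mol as that of the tert-butoxy member; the difference comes to 7.3 kcal/mol, and the lower value belongs to the 4-chlorophenyl member. On paper, the tert-butoxy member's reaction forwards and the 4-chlorophenyl member's backwards add up to an exchange, whose energy is the tert-butoxy member's reaction energy less the 4-chlorophenyl member's. On going from B3LYP-D3(BJ)/def2-SVP to ωB97M-V/def2-TZVP the reaction energy of the 4-chlorophenyl member shifts by +2.3 kcal/mol, the one of the tert-butoxy member by +2.1 kcal/mol; with its sign, the difference is +7.5 kcal/mol before and +7.3 kcal/mol after the change, 0.2 kcal/mol apart. In this class, where 350 pairs of 307 reactions are counted, 0.8 kcal/mol is the median size of a difference's change, 2.2 kcal/mol that of a reaction energy's shift; in eight pairs out of ten the change is 1.4 kcal/mol or less; 259 pairs can be ranked at B3LYP-D3(BJ)/def2-SVP, and at ωB97M-V/def2-TZVP the ranking is unchanged in 214, reversed in none and lost, as too close, in 45; this pair is part of that count. For a pair of the class that was not counted, estimate the difference at ωB97M-V/def2-TZVP by the one at B3LYP-D3(BJ)/def2-SVP; eight times out of ten the two lie within 1.4 kcal/mol; in 214 of the 259 ranked pairs the lower member stays the same; for a single reaction energy the median shift is 2.2 kcal/mol, two times the difference's 0.8 kcal/mol or more; agreement between the two settings is counted; the accuracy of either level is a separate matter. Held against that rule, this pair's difference changes by 0.2 kcal/mol, within the rule's 1.4 kcal/mol; the ranking is the same both times: the 4-chlorophenyl member lies lower at B3LYP-D3(BJ)/def2-SVP and at ωB97M-V/def2-TZVP.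

How often such an estimate holds was counted on some computed cases of the class; for further cases it may hold less often.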